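We begin at the bond that forms and the bond that breaks, and we put the whole step on the board: `[Pd+:3]([c:4]1c(cccc1)OCc1c2cc(ccc2oc(c1)=O)C)(<-[P:6](C)(C)C)<-[OH:2][B-:1]1(OCCO1)[c:5]1ccc(F)cc1>>[Pd:3]([c:5]1ccc(F)cc1)([c:4]1c(OCc2cc(oc3ccc(C)cc32)=O)cccc1)(<-[P:6](C)(C)C)<-[OH:2][B:1]1OCCO1`. Pd3-C5 forms and C5-B1 breaks. The source of both geometries and energies is OrbMol v2, a neural network potential. The group that travels is the para-fluorophenyl ring, attached through C5, which leaves boron and lands on palladium. The step is the transmetalation of an aryl boronate to palladium. Palladium starts with a positive charge and holds an aryl ring through C4; that ring bears, ortho to C4, an ether oxygen, and a methylene carbon links this oxygen to a methyl-substituted coumarin. Pd3 carries trimethylphosphine through P6. Another neighbour is O2, a hydroxy oxygen bonded also to B1, and this oxygen links the metal to boron. Boron starts with a negative charge and holds O2, C5 and the oxygens of a five-membered dioxaborolane ring built on an ethylene bridge. After the step, B1 keeps O2 and that ring, and O2 stays on palladium.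

The drawing leaves us questions. Does C5 reach palladium before any bond is drawn? Which atoms stand opposite which as the group crosses? How far along are the forming and breaking bonds at the saddle point? How far has B1 gone from tetrahedral toward trigonal? What happens to the palladium bonds that stay? How tall is the barrier, and where does the step end?

C5 already touches Pd3 at the start, though the drawing shows no bond between the two. At the transition state C5 stands opposite P6, and O2 opposite C4. No further arrangement of the groups round palladium was computed. At the saddle point Pd3-C5 comes to 2.19 Å; it is 2.34 Å in the form it leaves and 2.07 Å in the form it reaches. In the form it leaves C5-B1 is 1.64 Å, at the saddle point 1.98 Å. The potential was fitted to ωB97M-V in def2-TZVPD. At the saddle point the sum of the three oxygen-boron-oxygen angles at B1 comes to 342°; it is 328° in the form it leaves and 360° in the form it reaches. The angle P6-Pd3-C5 goes from 175° at the saddle point to 177° in the form it reaches. In the form it leaves Pd3-C4 is 1.99 Å, at the transition state 1.99 Å, in the form it reaches 1.98 Å. Pd3-O2 is 2.12 Å in the form it leaves and 2.13 Å at the saddle point. At the transition state Pd3-P6 reads 2.27 Å; it is 2.22 Å in the form it leaves and 2.33 Å in the form it reaches. Gas-phase electronic energy is meant, counted from the first minimum, unless said otherwise. We read a 13.1 kcal/mol barrier in electronic energy, alongside a barrier of 11.9 kcal/mol in free energy at 298 K, low modes after Grimme. The barrier is that of one starting conformer. The second minimum sits 3.7 kcal/mol below the first in electronic energy. The board also carries 16.8 kcal/mol in electronic energy for the reverse step. The free energy of the step at 298 K comes to -4.6 kcal/mol.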